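Notes to self: one group swapped on the alkene, same three-nitrogen partner. Start with the drawing, `C/[N:5]=[N+:3](\C)[N-:1]C(=O)C(F)(F)F.COC[CH:6]=[CH2:8]>>COC[C@@H:6]1[N:1](C(=O)C(F)(F)F)[N:3](C)[N:5](C)[CH2:8]1`. The partner `C/[N:5]=[N+:3](\C)[N-:1]C(=O)C(F)(F)F` carries a trifluoroacetyl group on N1 and methyl groups on N3 and N5. The alkene `[CH2:8]=[CH:6]COC` has the methoxymethyl group on C6, and C8 is its bare methylene end. N5-C8 and N1-C6 are the new bonds. The product `COC[C@H]1CN(C)N(C)N1C(=O)C(F)(F)F` has a five-membered ring. The other member is `C/[N:5]=[N+:3](\C)[N-:1]C(=O)C(F)(F)F.C[CH:6]=[CH2:8]>>C[N:5]1[N:3](C)[N:1](C(=O)C(F)(F)F)[C@@H:6](C)[CH2:8]1`, with a methyl group on C6 in place of the methoxymethyl group. The change stands on C6, an atom that gains a bond, with one carbon between C6 and the oxygen of the methoxymethyl group.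

The forecaster reasoned that a methyl group would push a little electron density into the alkene, and that this would help the electron-poor three-nitrogen partner. It reasoned that the oxygen of the methoxymethyl group would pull density out of the alkene and make the addition marginally harder. It expected the longer group to sit in the way near the forming N1-C6 bond. The forecaster expected both effects to point the same way, toward a lower barrier for the methyl member by a small margin.

What follows is electronic energy at ωB97M-V/def2-TZVP on geometries from B3LYP-D3(BJ)/def2-SVP in the gas phase wherever nothing else is named, with each barrier counted from the separated molecules. The members are compared by their exo transition states, and the endo ones are left out. On the sign of the effect, the blind forecast that the methyl member would have the lower barrier does not hold: the barrier in electronic energy above the separated molecules at ωB97M-V/def2-TZVP//B3LYP-D3(BJ)/def2-SVP in the gas phase for the methyl member, 12.6 kcal/mol, is higher than that for the methoxymethyl member, 11.4 kcal/mol. The blind forecast of 1.2 kcal/mol for the gap by which the methyl member would lie below the other, both barriers taken in electronic energy above the separated molecules at ωB97M-V/def2-TZVP//B3LYP-D3(BJ)/def2-SVP in the gas phase, came out 2.4 kcal/mol too large. Across the pair, the barrier in electronic energy above the separated molecules at ωB97M-V/def2-TZVP//B3LYP-D3(BJ)/def2-SVP in the gas phase of the methoxymethyl member lies 1.2 kcal/mol below that of the methyl member.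

Now the transition states. Bond orders are Wiberg bond orders in the IAO basis and charges are IAO charges, at B3LYP-D3(BJ)/def2-SVP. The group stands on C6. The next bond to ask about is N1-C6, then N5-C8. N5-C8 at the transition state of the methyl member, 2.03 Å, is shorter than N1-C6, 2.22 Å, while N5-C8 at the transition state of the methoxymethyl member, 2.01 Å, is shorter than N1-C6, 2.24 Å. The two members are about the same in the N5-C8 distance, the N1-C6 distance, the charge on N5, the charge on N1 and the charge on C8, all at the transition state. The transition state is early in both members. On the atom that carries the group, the charge on C6 at the transition state of the methyl member, -0.04 e, is more positive than that at the transition state of the methoxymethyl member, -0.08 e.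

At the product end of the step, the reaction energy in electronic energy between the separate, relaxed molecules of the two sides at ωB97M-V/def2-TZVP//B3LYP-D3(BJ)/def2-SVP in the gas phase for the methyl member, -50.6 kcal/mol, is higher than that for the methoxymethyl member, -51.9 kcal/mol. Last, back to the barriers: the barrier in electronic energy above the separated molecules at B3LYP-D3(BJ)/def2-SVP in the gas phase for the methyl member, 4.5 kcal/mol, is higher than that for the methoxymethyl member, 1.8 kcal/mol.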